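How high is the barrier in this step, and what does the transition state look like?

Begin with what the forecaster could see, and what not. It could see the two molecules as drawn, the bonds that change, the level and the medium. It had no number of the calculation in front of it.

Look at those structures with me. The step drawn here, read from left to right, is an allylboration of an aldehyde. Partner A is `[CH2:3]=[CH:8][CH2:9][B:5]1OCCO1`, which bears C3, B5, C8 and C9, and partner B is `C=C[CH:1]=[O:6]`, which bears C1 and O6. In partner A, B5 sits in a five-membered ring between two oxygens and carries a three-carbon chain through C9, with a double bond between C8 and C3. In partner B, the aldehyde carbon C1 carries a vinyl group and is double-bonded to O6. Two bonds must form, C3-C1 and B5-O6, and C9-B5 breaks. C8-C9 rises to a double bond, C3-C8 drops to a single bond and O6-C1 drops to a single bond.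

Now follow the forecaster's reasoning. The forecaster reasoned that the three changes would be coupled in one cyclic arrangement. The forecaster pictured boron reaching for the carbonyl oxygen first, and it thought the allyl end would attack C1 afterwards. The forecaster judged the boron a weak Lewis acid, since two ring oxygens would donate into it. That should raise the barrier, but the step should stay accessible. The forecaster thought the unsaturated aldehyde a reasonably good acceptor. The forecaster inferred a figure for the barrier above the separated molecules from these points, counting electronic energy alone. For the geometry, B5-O6 should be partly made at the transition state but longer than a finished bond. C3-C1 should be the lagging event and should stay long. The forecaster concluded that the transition state would be early, since the carbon-carbon bond would still be far from formed and the step should release energy.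

Now open the calculation. Unless something else is named, an energy here is an electronic energy at ωB97M-V/def2-TZVP on geometries from B3LYP-D3(BJ)/def2-SVP in the gas phase, and a barrier is counted from the separated molecules. The climb from the two molecules comes out as a barrier of 5.2 kcal/mol in electronic energy above the separated molecules at ωB97M-V/def2-TZVP//B3LYP-D3(BJ)/def2-SVP in the gas phase. On that height, the blind forecast of 15.0 kcal/mol for the barrier in electronic energy above the separated molecules at ωB97M-V/def2-TZVP//B3LYP-D3(BJ)/def2-SVP in the gas phase lies 9.8 kcal/mol over the calculated value. Over the whole step, the calculation gives a -39.3 kcal/mol reaction energy in electronic energy between the separate, relaxed molecules of the two sides at ωB97M-V/def2-TZVP//B3LYP-D3(BJ)/def2-SVP in the gas phase.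

Each partner brings its own frontier orbitals. Partner A has the HOMO of partner A at -6.7 eV at B3LYP-D3(BJ)/def2-SVP and the LUMO of partner A at 0.5 eV at B3LYP-D3(BJ)/def2-SVP. Partner B has the HOMO of partner B at -7.1 eV at B3LYP-D3(BJ)/def2-SVP and the LUMO of partner B at -2.0 eV at B3LYP-D3(BJ)/def2-SVP. Across the two molecules, the gap from the HOMO of partner A to the LUMO of partner B at B3LYP-D3(BJ)/def2-SVP, 4.8 eV, is smaller than the gap from the HOMO of partner B to the LUMO of partner A at B3LYP-D3(BJ)/def2-SVP, 7.7 eV.

Next comes the geometry of the saddle point, where the reacting atoms form a ring of six atoms in a chair. Take the new carbon-carbon bond: the optimised structure has C3-C1 measuring 2.23 Å at the transition state, beside C3-C1 measuring 1.54 Å at the product end of the path. For this bond, the blind forecast of 2.20 Å for C3-C1 at the transition state is 0.03 Å shorter than the calculated value and counts as a hit. The bond from boron to the carbonyl oxygen shows B5-O6 measuring 1.52 Å, beside B5-O6 measuring 1.35 Å at the product end of the path. The blind forecast of 1.65 Å for B5-O6 at the transition state is 0.13 Å longer than the calculated value and counts as a hit. The bond that breaks runs from C9-B5 measuring 1.58 Å at the reactant end of the path to C9-B5 measuring 1.75 Å at the transition state.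

Lengths are one view of a bond, and bond orders and charges give another. Charges are IAO charges and bond orders are Wiberg bond orders in the IAO basis, at B3LYP-D3(BJ)/def2-SVP. The three bonds carry a bond order of 0.33 for C3-C1 at the transition state, a bond order of 0.73 for B5-O6 and a bond order of 0.65 for C9-B5. The carbon chain of partner A shows a bond order of 1.24 for C8-C9 and a bond order of 1.55 for C3-C8, and the carbonyl bond shows a bond order of 1.36 for O6-C1. Charge moves between the partners as well: partner A has taken up 0.07 e of charge at the transition state, and partner B has given up 0.07 e of charge at the transition state. The carbonyl oxygen carries -0.39 e on O6 at the reactant end of the path, then -0.31 e on O6 at the transition state. Its neighbour C1 carries 0.25 e on C1 at the reactant end of the path, then 0.19 e on C1 at the transition state.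

How far has each bond come, then? B5-O6 has covered 63% of the way to its product bond order, and C3-C1 has covered 34% of the way to its product bond order. C9-B5 has covered 33% of the way to its product bond order. C3-C1 and C9-B5 are about equally far along at the transition state. On average the three forming and breaking bonds stand at 43% of their change in bond order at the transition state. As to the place of the saddle point on the path, the blind forecast that the transition state would be early does not hold: the saddle point is central.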